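Begin with what you can read off the drawing. Take the cyano member, `C[S@:6](=[O:5])[C:2]1(C#N)CCC[CH2:7]1`. C2 is a ring carbon, and it holds two groups: the cyano group and the sulfur S6. That sulfur carries a methyl group and the oxygen O5. Right next to C2 in the ring sits C7, and C7 carries the hydrogen H7. Now take the trifluoroacetyl member, `C[S@:6](=[O:5])[C:2]1(C(=O)C(F)(F)F)CCC[CH2:7]1`. Everything is drawn as before, except that a trifluoroacetyl group stands on C2 in place of the cyano group.

What happens to these atoms? Read the reaction from left to right: `C[S@:6](=[O:5])[C:2]1(C#N)CCC[CH2:7]1>>C[S:6][OH:5].N#C[C:2]1=[CH:7]CCC1`. H7-O5 forms, H7-C7 breaks and C2-S6 breaks, while C7-C2 rises to a double bond and S6-O5 drops to a single bond. The sulfur leaves with O5 and H7 as `CSO`. The trifluoroacetyl member is drawn with the same bond changes. The varied group therefore sits directly on an atom that loses a bond.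

What would you expect from the structures alone? The forecaster reasoned that a group able to conjugate with the new double bond should stabilise the transition state more than the reactant. It expected the trifluoroacetyl carbonyl to conjugate directly with that bond. It reasoned that the slim cyano group would offer less of this. The forecaster concluded that the trifluoroacetyl member would have the lower barrier, and it guessed a size for the gap.

Energies are given in electronic energy at ωB97M-V/def2-TZVP//B3LYP-D3(BJ)/def2-SVP in the gas phase and a barrier is counted from the reactant at its lowest located minimum, unless something else is named. The blind forecast that the trifluoroacetyl member would have the lower barrier holds: the barrier in electronic energy above the reactant at its lowest located minimum at ωB97M-V/def2-TZVP//B3LYP-D3(BJ)/def2-SVP in the gas phase for the cyano member, 31.5 kcal/mol, is higher than that for the trifluoroacetyl member, 26.5 kcal/mol. On the size of the gap, the blind forecast of 2.0 kcal/mol for the gap by which the trifluoroacetyl member would lie below the other, both barriers taken in electronic energy above the reactant at its lowest located minimum at ωB97M-V/def2-TZVP//B3LYP-D3(BJ)/def2-SVP in the gas phase, came out 3.0 kcal/mol too small. Set side by side, the barrier in electronic energy above the reactant at its lowest located minimum at ωB97M-V/def2-TZVP//B3LYP-D3(BJ)/def2-SVP in the gas phase of the trifluoroacetyl member lies 5.0 kcal/mol below that of the cyano member.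

Now go to the transition states. The varied group stands on C2. The next bond to ask about is therefore C2-S6. C2-S6 at the transition state of the cyano member, 2.54 Å, is shorter than that bond at the transition state of the trifluoroacetyl member, 2.62 Å. How far has this bond come? By bond order is meant the Wiberg bond order in the IAO basis, at B3LYP-D3(BJ)/def2-SVP. On that measure, the share of its change in bond order that C2-S6 has made at the transition state of the trifluoroacetyl member, 66%, is larger than that at the transition state of the cyano member, 59%. At the transition state of the trifluoroacetyl member, C2-S6 is further along than H7-O5, and at the transition state of the trifluoroacetyl member, C2-S6 is further along than H7-C7.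

Then look at H7, on its way from C7 to O5. H7-O5 at the transition state of the cyano member, 1.30 Å, is shorter than that bond at the transition state of the trifluoroacetyl member, 1.34 Å. The two members are about the same in the H7-C7 distance, the share of its change in bond order that H7-O5 has made and the share of its change in bond order that H7-C7 has made, all at the transition state. At the transition state of the cyano member, H7-C7 and H7-O5 are about equally far along, and H7-C7 and H7-O5 are about equally far along at the transition state of the trifluoroacetyl member. And the position of the saddle point on the path? The transition state is central in both members.

Where does the step end? The reaction energy in electronic energy between the separate, relaxed molecules of the two sides at ωB97M-V/def2-TZVP//B3LYP-D3(BJ)/def2-SVP in the gas phase for the cyano member, 15.0 kcal/mol, is higher than that for the trifluoroacetyl member, 10.9 kcal/mol. There is also a second pair of barriers to read: the barrier in electronic energy above the reactant at its lowest located minimum at B3LYP-D3(BJ)/def2-SVP in the gas phase for the trifluoroacetyl member, 13.0 kcal/mol, is lower than that for the cyano member, 17.1 kcal/mol.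

And the distance at the transition state beside the barrier?

In this pair the lower barrier in electronic energy above the reactant at its lowest located minimum at ωB97M-V/def2-TZVP//B3LYP-D3(BJ)/def2-SVP in the gas phase goes with the longer C2-S6 distance at the transition state.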